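For the step `C[C@@H:8]1[CH:7]=[C:2](C2CCC2)[O:9]1>>C/[CH:8]=[CH:7]/[C:2](C1CCC1)=[O:9]`, which bonds change between the labelled atoms, and how large is its barrier? The reactant carries a cyclobutyl group on C2 and a methyl group on C8, while C7, the ring carbon between them, bears one hydrogen and no other group. As drawn, from left to right, this step is a four-electron ring opening of a 2H-oxete.

The ring as drawn has four members: one oxygen and three carbons. O9 links C2 to C8, a double bond joins C2 to C7, and a single bond joins C7 to C8. C2 is an alkene carbon that holds O9, C7 and the cyclobutyl group. C8 is the one saturated ring carbon: it holds O9, C7, the methyl group and one hydrogen, and it is drawn as a stereocentre with a defined configuration. The cyclobutyl group is a second ring of four carbons, attached to C2 through one of them, and none of its bonds changes in this step. The methyl group and the two ring hydrogens also remain where they are drawn.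

Four bonds change, all of them bonds of the oxygen-containing ring. O9-C8 breaks, and this opens the ring. C7-C8 rises to a double bond. C2-C7 drops to a single bond. O9-C2 rises to a double bond. The product has a ketone at C2, with O9 as its terminal oxygen and the cyclobutyl group on its carbonyl carbon. Its new alkene is drawn trans, with the methyl group on C8 and the carbonyl carbon C2 on C7 at opposite ends. C8 is no longer a stereocentre, and the cyclobutyl ring is the one ring of the product.

In this class one molecule passes through the saddle point; level, geometries and harmonic frequencies: B3LYP-D3(BJ)/def2-SVP, gas phase; both barriers count from the reactant at its lowest located minimum. Zero-point energy is what a molecule's vibrations keep at absolute zero; a barrier takes in its change from starting point to saddle point. 24.7 kcal/mol in electronic energy, 22.6 kcal/mol with zero-point energy: a correction of -2.1 kcal/mol. In the 212 reactions counted for this class the median correction is -1.8 kcal/mol, four in five from -2.0 kcal/mol to -1.3 kcal/mol. Among these reactions a correction of -1.8 kcal/mol brought the electronic barrier to the one with zero-point energy, within a margin of 0.5 kcal/mol, in at least four cases in five. 24.7 kcal/mol less 1.8 kcal/mol leaves 22.9 kcal/mol; computed: 22.6 kcal/mol; the gap, 0.3 kcal/mol, lies inside the margin.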